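The bonds to make can be read off `[CH:8]#[N+:2][NH-:6].O=C1C=CC(=O)N1C[CH:1]=[CH2:5]>>O=C1C=CC(=O)N1C[C@@H:1]1[CH:8]=[N:2][NH:6][CH2:5]1`: C8-C1 and N6-C5. The step drawn here, read from left to right, is a 1,3-dipolar cycloaddition of a nitrile imine to an alkene. On one side stands `[CH:8]#[N+:2][NH-:6]`, a chain of three atoms with nothing on it but hydrogen: C8 carries one hydrogen and is triple-bonded to N2, N2 carries the formal plus charge, and N6 carries one hydrogen and the formal minus charge. On the other side stands `[CH2:5]=[CH:1]CN1C(=O)C=CC1=O`, a molecule with two carbon-carbon double bonds to look at. The one that reacts here is the terminal alkene C1-C5: C5 is a plain methylene end, and C1 carries one hydrogen and a methylene link to the nitrogen of a maleimide ring. That ring has five atoms: the nitrogen, two carbonyl carbons and the two carbons of its own double bond. Its double bond and both carbonyl groups stand unchanged on the right-hand side of the drawing, and the whole imide stays a side chain on C1. C8, the carbon end of the three-atom chain, bonds to C1, the substituted alkene carbon. N6, the nitrogen end, bonds to C5, the unsubstituted one. In the same step C8-N2 drops to a double bond and C1-C5 drops to a single bond. The formal charges on N2 and N6 are gone on the right-hand side. The product `O=C1C=CC(=O)N1C[C@@H:1]1[CH:8]=[N:2][NH:6][CH2:5]1` has a new five-membered ring of C1, C8, N2, N6 and C5; C8 and N6 each keep their hydrogen, and C1 is a stereocentre as drawn, holding the imide side chain. Gas phase, electronic energies, barriers from the separated molecules; the geometries come from B3LYP-D3(BJ)/def2-SVP. From M06-2X/def2-TZVP to ωB97M-V/def2-TZVP this step's barrier goes from 7.8 kcal/mol to 6.6 kcal/mol: by -1.2 kcal/mol. That move has a median of -1.2 kcal/mol in its class (173 steps computed alike) and runs from -1.7 kcal/mol to -0.7 kcal/mol in eight of ten: this step lies inside that span. What to allow for on a next step of this class computed alike: 0.5 kcal/mol around the barrier at M06-2X/def2-TZVP with the class's median added, as in eight of ten or more of these steps. On this step itself 7.8 kcal/mol with the median added gives 6.6 kcal/mol, 0.0 kcal/mol from the 6.6 kcal/mol at ωB97M-V/def2-TZVP: within that allowance; with nothing added the two barriers lie 1.2 kcal/mol apart; this step is one of the 173 steps counted.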